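`C[N+:6]([C-:3](c1ccccc1F)[CH:5]=[CH2:4])=[CH2:8]>>C[N:6]1[C:3](c2ccccc2F)=[CH:5][CH2:4][CH2:8]1`

`C[Si](C)(C)[C-:3]([CH:5]=[CH2:4])[N+:6](C)=[CH2:8]>>C[Si](C)(C)[C:3]1=[CH:5][CH2:4][CH2:8][N:6]1C`

The pair shown is made of two reactions of a single class: from left to right as drawn, a 1,5-electrocyclisation of a C-vinyl azomethine ylide each time.

The 2-fluorophenyl member and the trimethylsilyl member share one chain of five atoms, C4, C5, C3, N6 and C8, with a methyl group on N6. On the left-hand side of each reaction this chain is open: C8 is a methylene end doubly bonded to N6, C4 is a methylene end doubly bonded to C5, N6 bears a formal positive charge, and C3 bears a formal negative charge. On the right-hand side stands a neutral five-membered ring of N6, C8, C4, C5 and C3. The right-hand side has one bond that the left-hand side lacks: C8-C4, which closes the ring. No connection between two atoms is gone, but N6-C8 and C5-C4 each drop to a single bond, and C3-C5 rises to a double bond. The one group that is changed stands on C3. The 2-fluorophenyl member carries there a benzene ring with fluorine on the ring carbon next to the point of attachment; the trimethylsilyl member carries a silicon atom with three methyl groups. On both sides of each reaction the group sits on C3, an atom whose bonds change, and C3 lies two bonds from each end of C8-C4.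

One definition serves both members: right-hand side less left-hand side, taken between the reactant and the product, each at its lowest located minimum; reactants and products keep their gas-phase structures, and the solvent model is applied to these in a single-point calculation; the reaction energies compared are electronic ones, from the single level B3LYP-D3(BJ)/def2-SVP; reaction energies are ranked with their signs, the more negative being the lower, and not ranked at 1.0 kcal/mol or less apart. In the gas phase, -36.6 kcal/mol is computed as the reaction energy of the 2-fluorophenyl member, -41.0 kcal/mol as that of the trimethylsilyl member; the two differ by 4.4 kcal/mol, with the trimethylsilyl member the lower. The 2-fluorophenyl member's reaction energy in a conductor-like polarizable continuum model of acetonitrile amounts to -35.7 kcal/mol, the trimethylsilyl member's to -38.6 kcal/mol; the trimethylsilyl member's reaction energy is the lower of the two, by 2.9 kcal/mol. Run the trimethylsilyl member's reaction forwards and the 2-fluorophenyl member's backwards, on paper: the energy of that exchange is the trimethylsilyl member's reaction energy less the 2-fluorophenyl member's. Between the gas phase and the conductor-like model of acetonitrile the shifts in reaction energy are +0.9 kcal/mol for the 2-fluorophenyl member, +2.4 kcal/mol for the trimethylsilyl member; the difference between the two changes by 1.5 kcal/mol, from -4.4 kcal/mol to -2.9 kcal/mol. For this class the count runs over 122 pairs, which draw on 78 reactions: this change of medium shifts a reaction energy by 1.8 kcal/mol and the difference within a pair by 0.7 kcal/mol, median sizes; in eight pairs out of ten the difference changes by at most 1.5 kcal/mol; ranking is possible in the gas phase for 107 pairs: in the conductor-like model of acetonitrile the ranking comes out the same in 93, opposite in 1, too close to call in 13; that count includes this pair. Given a further pair from this class, no correction is applied: the difference in the gas phase is taken over in the conductor-like model of acetonitrile, and eight times out of ten that misses by 1.5 kcal/mol or less; of the 107 ranked pairs the ranking survives in 93; the 0.7 kcal/mol of a difference compares with 1.8 kcal/mol for a reaction energy on its own: at least double; what is measured is the change of medium, not the error of the continuum model. In this pair the difference changes by 1.5 kcal/mol, within the rule's 1.5 kcal/mol; the ranking is the same both times: the trimethylsilyl member lies lower in the gas phase and in the conductor-like model of acetonitrile.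

How often such an estimate holds was counted on some computed cases of the class; for further cases it may hold less often.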